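The drawn structures come first: `c1nnc(-c2nc(ccc2)N2[CH2:1]c3c(cccc3)C2=O)n1C(C)C.c1cc2c(cc1)C([N:3]([O:4])C2=O)=O>>c12C(=O)N([CH:1]c2cccc1)c1nc(ccc1)-c1n(C(C)C)cnn1.C1(c2ccccc2C(=O)[N:3]1[OH:4])=O`. On the left the substrate carries H1 on C1, the ring carbon between the ring nitrogen and the fused benzene ring. The phthalimide oxyl has its radical oxygen, O4, on N3. On the right the former H1 sits on O4, and C1 has lost it. So C1-H1 breaks and H1-O4 forms. The drawing shows a hydrogen atom transfer to the phthalimide N-oxyl radical. A chemist reading this wants two things: how high the barrier is, and how long the two bonds to H1 are at the transition state.

The forecaster had the drawings, the bonds that change, the method and the questions, and no number. The forecaster reasoned that C1 would be activated twice. The radical left there should spread into the fused benzene ring, and the lactam nitrogen should donate its lone pair into it. The forecaster judged that sharing this lone pair with the carbonyl and the pyridine ring would reduce that help somewhat. It thought that C1-H1 should be clearly weaker than an ordinary benzylic bond. The forecaster reasoned that the new oxygen-hydrogen bond would be fairly strong, so the step should release energy. It expected the electrophilic oxyl to suit this hydridic carbon-hydrogen bond, with some charge moving from substrate to oxyl at the transition state. The forecaster judged that the loss of stretching zero-point energy and the tightening of the soft modes would roughly cancel, with a small net reduction of the barrier. The forecaster pictured H1 close to the centre between C1 and O4 at the transition state, with C1-H1 and H1-O4 of nearly equal length.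

Both geometries and energies were taken from OrbMol v2 (a neural network potential). The potential was fitted to ωB97M-V/def2-TZVPD. A small network taught on related steps at the potential's target DFT level corrected each electronic energy. Counting starts at the partners' complex, with gas-phase free energy (Grimme's treatment of low modes, at 298 K and 1 atm).

The step carries a barrier of 18.5 kcal/mol. The blind guess of 10.0 kcal/mol for the barrier turned out 8.5 kcal/mol too low. It comes with a -1.5 kcal/mol reaction energy from start to end of the path, where the products remain together as one complex. Just one starting conformer and arrangement of the partners was followed.

Now the geometry, beginning with the oxyl. Here the calculation gives N3-O4 measuring 1.25 Å at the start of the path, N3-O4 measuring 1.32 Å at the saddle and N3-O4 measuring 1.36 Å at the path's product end.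

On the carbon side, the optimised structures have C1-H1 at 1.09 Å at the reactant end and C1-H1 measuring 1.31 Å in the transition structure. The guess of 1.26 Å for C1-H1 came out 0.05 Å too short.

For the bond that forms, the computed structures have H1-O4 measuring 0.97 Å at the end of the path and H1-O4 measuring 1.24 Å at the saddle. The guess of 1.27 Å for H1-O4 turned out 0.03 Å too long. The correction enters the electronic energy only, and the thermal terms are the potential's own.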